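Student: Here is the step, `O=C([C@H]1C[C@H:7]2[CH:5]=[N:3][C@@H:1]1[N:9]=[N:6]2)C(F)(F)F>>O=C([C@H]1C[CH:7]=[CH:5][N:3]=[CH:1]1)C(F)(F)F.[N:6]#[N:9]`. Which bonds have to be made and which have to be broken?

Tutor: Two bonds break, C7-N6 and N9-C1, and no pair of atoms that stands apart in the reactant is newly joined. As drawn, from left to right, this step is a retro-Diels-Alder loss of dinitrogen from the bridged adduct of an azine and an alkene or allene. The reactant is a single bicyclic molecule with C1 and C7 as its bridgeheads. Three bridges of two atoms each run between them. One is N9 and N6, joined by a double bond. The second is N3 and C5, also joined by a double bond. The third is a pair of saturated carbons, a methylene bonded to C7 and a ring carbon bonded to C1. That ring carbon carries the trifluoroacetyl group, which makes it the substituted neighbour of C1. C1 and C7 are each drawn as a stereocentre with one hydrogen. The product side holds two molecules. One is dinitrogen, in which N6-N9 rises to a triple bond. The other is a six-membered ring with N3 as its one nitrogen, still carrying the trifluoroacetyl group. In that ring C7-C5 rises to a double bond, C1-N3 rises to a double bond, and N3-C5 drops to a single bond. C1 and C7 each keep their hydrogen as carbons of these double bonds.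

A reaction energy here is the product side's energy less the reactant side's, taken between the separate, relaxed molecules of the two sides; everything here is at B3LYP-D3(BJ)/def2-SVP in the gas phase, the geometries and harmonic frequencies too; in this class one molecule becomes two. For this step the calculation gives a reaction energy of -29.7 kcal/mol in electronic energy and of -34.1 kcal/mol with zero-point energy: its correction is -4.4 kcal/mol. The correction is a change in zero-point energy, the energy that every vibration keeps even at absolute zero: where one molecule splits, some of its vibrations turn into translation and rotation of the two parts, which takes from the product side's zero-point energy. Whatever the class, over 8,144 computed steps in which one molecule becomes two, the largest with 24 non-hydrogen atoms, the median correction is -3.8 kcal/mol, four in five from -5.0 kcal/mol to -2.4 kcal/mol; for a step whose class is not counted, that gives: electronic reaction energy less 3.8 kcal/mol, margin 1.4 kcal/mol. Within the class, over 538 counted steps, the correction has its median at -4.1 kcal/mol; -4.4 kcal/mol to -3.8 kcal/mol holds four of five; the step told here stands at the lower end of that range. To estimate the reaction energy with zero-point energy of a further step of this class, take 4.1 kcal/mol off its electronic reaction energy and allow 0.3 kcal/mol, that range's farthest reach from its median; such a margin covers the correction alone and says nothing of how accurate either reaction energy is. Worked on this step, the rule by the count of molecules gives -33.5 kcal/mol; computed: -34.1 kcal/mol; 0.6 kcal/mol apart, inside the count's margin of 1.4 kcal/mol. The class's rule yields -29.7 kcal/mol less 4.1 kcal/mol, that is -33.8 kcal/mol, and leaves 0.3 kcal/mol to the computed -34.1 kcal/mol: inside the class's margin of 0.3 kcal/mol; on this step the class's rule is the closer of the two.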